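At the reactant end of the path stands one molecule, `CC[C@H:7](C[Si](C)(C)C)[C:1](=O)[N:4]=[N+:2]=[N-:6]`. Its carbonyl carbon C1 carries an oxygen atom, the stereocentre C7 and a chain of three nitrogen atoms, N4, N2 and N6, with a formal positive charge on N2 and a formal negative charge on N6. C7 in turn bears a hydrogen atom, an ethyl group and a methylene group that links it to a silicon atom with three methyl groups. The reaction as drawn, with labels on the reacting atoms, is `CC[C@H:7](C[Si](C)(C)C)[C:1](=O)[N:4]=[N+:2]=[N-:6]>>CC[C@H:7](C[Si](C)(C)C)[N:4]=[C:1]=O.[N:2]#[N:6]`. As drawn, from left to right, this step is a Curtius rearrangement.

Comparing the two sides atom by atom gives the bond changes. C7-N4 forms, C7-C1 breaks and N4-N2 breaks: one bond forms and two break. C7 exchanges its partner C1 for N4, and the drawing keeps the sense of the stereocentre at C7, with N4 in the place of C1. C1-N4 rises to a double bond, and in `CC[C@H:7](C[Si](C)(C)C)[N:4]=[C:1]=O` the atom C1 is doubly bonded to both N4 and oxygen. N2 and N6 depart as `N#N`, joined by a triple bond. The ethyl group and the silicon group stay attached to C7 on both sides, and their bonds are drawn alike throughout.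

To follow these changes along the path, two conventions are needed. The bond orders are of Wiberg's kind, in the IAO basis and the charges are IAO charges. Energies are given in electronic energy at B3LYP-D3(BJ)/def2-SVP in the gas phase, unless something else is named, and a barrier is counted from the minimum at the reactant end of the path.

The atoms to look at are C7, N4 and N2. At 2% of the stretch of the path in which the bonds change the electronic energy at B3LYP-D3(BJ)/def2-SVP in the gas phase is 15.6 kcal/mol above the minimum at the reactant end of the path, with C7-N4 at 2.38 Å (bond order 0.02), C7-C1 at 1.54 Å (0.93), N4-N2 at 1.42 Å (1.20).

Where does the transition state lie on this stretch? The transition state lies at 22% of the stretch of the path in which the bonds change. How far have the bond changes come there? Judged by how far the bond changes have come, the transition state is early. How high is that saddle point? The climb comes out as a 33.3 kcal/mol barrier in electronic energy above the minimum at the reactant end of the path at B3LYP-D3(BJ)/def2-SVP in the gas phase. Beside it stands a 25.9 kcal/mol barrier in electronic energy above the minimum at the reactant end of the path at ωB97M-V/def2-TZVP//B3LYP-D3(BJ)/def2-SVP in the gas phase.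

Do C7-N4, C7-C1 and N4-N2 change together or one after the other? Along the path N4-N2 changes before C7-N4, and along the path N4-N2 changes before C7-C1. How does N4-N2 stand against the other two at the saddle point? At the transition state, N4-N2 is further along than C7-N4, and N4-N2 is further along than C7-C1 at the transition state. The path has a single stage.

What do C7-N4, C7-C1 and N4-N2 look like at a point past the saddle point? At 76% of the stretch of the path in which the bonds change the electronic energy at B3LYP-D3(BJ)/def2-SVP in the gas phase is 14.1 kcal/mol below the minimum at the reactant end of the path, with C7-N4 at 1.69 Å (bond order 0.73), C7-C1 at 2.04 Å (0.12), N4-N2 at 2.57 Å (0.01). The point at 76% of that stretch is not the path's end: its energy stands 33.5 kcal/mol above the minimum at the product end of the path. The calculation gives a reaction energy of -47.6 kcal/mol in electronic energy between the minima at the two ends of the path at B3LYP-D3(BJ)/def2-SVP in the gas phase. On the same geometries the more reliable ωB97M-V/def2-TZVP gives this step a reaction energy of -55.4 kcal/mol.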